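`C/[N+:3]([CH2-:4])=[CH:7]/[C:6](C)=O.C=CC[CH:2]=[CH2:9]`

What has to be made and broken, bond by bond, between C7, C9, C4 and C2 in `C/[N+:3]([CH2-:4])=[CH:7]/[C:6](C)=O.C=CC[CH:2]=[CH2:9]>>C=CC[C@@H:2]1[CH2:4][N:3](C)[C@@H:7]([C:6](C)=O)[CH2:9]1`?

As drawn, from left to right, this step is a 1,3-dipolar cycloaddition of an azomethine ylide to an alkene.

Two bonds form, C7-C9 and C4-C2. C9-C2 drops to a single bond. The carbon-nitrogen double bond of the dipole is a single bond in the product.

What does the dipole bring to these bonds? N3 carries a methyl group and a formal positive charge. It is double-bonded to C7 and single-bonded to C4, a methylene carbon with a formal negative charge. C7 bears one hydrogen and the carbonyl carbon C6, which carries a methyl group.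

What does the alkene bring? This molecule has two terminal double bonds, joined through one methylene group. One of them reacts: C2 bears one hydrogen and the allyl group, and C9 is a methylene end.

What is new in the product? A five-membered ring closes through C2, C4, N3, C7 and C9. N3 is neutral, and C2 and C7 are now stereocentres.

In this class two molecules meet at the saddle point; level, geometries and harmonic frequencies: B3LYP-D3(BJ)/def2-SVP, gas phase; both barriers count from the separated molecules. The energy that vibrations keep at absolute zero, the zero-point energy, differs between starting point and saddle point: that difference is added to the electronic barrier. In electronic energy the barrier is 2.9 kcal/mol, with zero-point energy 4.3 kcal/mol: this step's correction comes to +1.4 kcal/mol. Among 170 steps of this class the correction runs from +1.1 kcal/mol to +1.9 kcal/mol in four cases of five, with +1.5 kcal/mol as its median; the step told here lies inside that range. With only the electronic barrier of a further step in hand: add 1.5 kcal/mol, keep 0.4 kcal/mol as margin; at least four of five counted steps lay inside. 2.9 kcal/mol plus 1.5 kcal/mol makes 4.4 kcal/mol; computed: 4.3 kcal/mol; the gap, 0.1 kcal/mol, lies inside the margin. The transition state computed for this step is the endo one; the exo one lies lower in energy.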